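A: On seeing `COC[C@@H](C)C=O` drawn beside `C/C=C\OC` and `C=O`, the forecaster thought of the small ring before anything else. The forecaster reasoned that a ring of four reacting atoms should make the hydrogen transfer difficult. It expected the barrier to be large for that reason.

B: Let me fix the atoms before we go on. In `CO[CH2:1][C@@H:3](C)[CH:8]=O>>CO/[CH:1]=[CH:3]\C.O=[CH2:8]` the hydrogen H1 sits on C1, the carbon next to the methoxy oxygen. C1-H1 breaks, C3-C8 breaks, C8-H1 forms, and C1-C3 rises to a double bond. Did the forecaster see anything that would ease the transfer?

A: Yes. The forecaster argued that the methoxy group should let C1 give up H1 with hydride character. It reasoned that the aldehyde carbon would accept such a hydrogen readily, and that this should bring the barrier somewhat below that of a plain hydrocarbon case.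

B: And the position of the saddle point?

A: The forecaster judged that the bonds given up would outweigh the one pi bond won, so that the transition state should not be early. It pictured H1 at equal distances from C1 and C8, and it expected a central transition state.

The data set of Grambow, Pattanaik and Green reports no path followed down from this saddle point; it checked that the motion of the imaginary mode fits the bonds that change. The saddle point and the energies at ωB97X-D3/def2-TZVP are the set's: electronic energies in the gas phase, each side as the set optimised it, the molecules of a side together as one complex. Ours, at B3LYP-D3(BJ)/def2-SVP on the set's geometries, are the bond orders (Wiberg, IAO basis), the IAO charges and any energy named at that level.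

B: Then the hydrogen comes up for inspection. Where does it sit between the two carbons?

A: In the reactant the geometry has a C1-H1 distance of 1.10 Å in the reactant, and the saddle point shows a C1-H1 distance of 1.69 Å at the transition state. The forecast of 1.40 Å for C1-H1 was 0.29 Å too short.

B: What about the bond to the aldehyde carbon?

A: The optimised saddle point has a C8-H1 distance of 1.23 Å, to be set beside a C8-H1 distance of 1.10 Å in the products' complex. For this distance, the blind forecast of 1.40 Å for C8-H1 at the transition state was 0.17 Å too long.

B: And the carbon-carbon bond that has to go?

A: The reactant has a C3-C8 distance of 1.51 Å in the reactant, the saddle point a C3-C8 distance of 1.68 Å at the transition state. In bond orders, the bond order of C3-C8 at the transition state, 0.71, is larger than that of C1-H1, 0.20.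

B: How far has each bond come, counted in bond order?

A: On the two bonds to hydrogen: C8-H1 stands at 70% of its change in bond order at the transition state, and C1-H1 stands at 79% of its change in bond order. For the carbon-carbon bond, C3-C8 stands at 28% of its change in bond order. Over all of them, the three forming and breaking bonds have made 59% of their change in bond order on average. On where that places the saddle point: the blind forecast that the transition state would be central holds: this is a central transition state.

B: Do the charges on C1 and C8 differ between the two pictures?

A: The analysis finds C1 with a charge of -0.02 e in the reactant and C1 with a charge of 0.17 e at the transition state. The aldehyde carbon appears as C8 with a charge of 0.26 e in the reactant and as C8 with a charge of 0.11 e at the transition state.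

B: Now the energies. How do the two sides stand?

A: The calculation gives a reaction energy of 26.1 kcal/mol. The way back has a reverse barrier of 43.6 kcal/mol above the products' complex.

B: And the forward climb?

A: It comes out as a 69.7 kcal/mol barrier above the reactant. The blind forecast of 66.0 kcal/mol for the barrier was 3.7 kcal/mol too low.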